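Student: How far does the barrier of this step differ from one level of theory to another?

Tutor: Start with the ring of atoms in which the bonds change, and find those atoms in the reaction as drawn: `C[N-:8][N+:7]#[C:3]c1ccccc1.C[C:4]#[C:2]CO>>C[n:8]1[n:7][c:3](-c2ccccc2)[c:2](CO)[c:4]1C`. The first reactant supplies the chain N8, N7 and C3. N8 carries a methyl group and a formal negative charge, N7 carries a formal positive charge, and C3 carries the phenyl group. The second reactant supplies C4 and C2, joined by a triple bond, with a methyl group on C4 and a hydroxymethyl group on C2. At the saddle point these reacting atoms form a ring of five atoms. As drawn, from left to right, this step is a 1,3-dipolar cycloaddition of a nitrile imine to an alkyne. Two bonds form, C3-C2 and N8-C4, and the drawn product carries no formal charge.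

The saddle point and the minima on both sides were optimised at B3LYP-D3(BJ)/def2-SVP, and every other level is a single point on those structures. Three questions are open. What does going to each other level do to the barrier? How high is the barrier at each level? And what reaction energy belongs to each?

Unless something else is named, barriers are counted from the complex of the two partners and given in electronic energy, in the gas phase, at B3LYP-D3(BJ)/def2-SVP.

Take the shifts one level at a time, beginning with the level that shares its functional with the geometry's own level. In the calculation, in electronic energy in the gas phase, the change from B3LYP-D3(BJ)/def2-SVP to B3LYP-D3(BJ)/def2-TZVP//B3LYP-D3(BJ)/def2-SVP moves the barrier, counted from the complex of the two partners, by 0.9 kcal/mol: the two values count as about the same.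

Now comes a second functional, on two basis sets, one after the other. With the first of them, in electronic energy in the gas phase, the change from B3LYP-D3(BJ)/def2-SVP to M06-2X/6-311+G(d,p)//B3LYP-D3(BJ)/def2-SVP raises the barrier, counted from the complex of the two partners, by 2.6 kcal/mol. With the second, in electronic energy in the gas phase, the change from B3LYP-D3(BJ)/def2-SVP to M06-2X/6-31G(d)//B3LYP-D3(BJ)/def2-SVP raises the barrier, counted from the complex of the two partners, by 1.9 kcal/mol.

A third functional comes next, again on two basis sets. On the first, in electronic energy in the gas phase, the change from B3LYP-D3(BJ)/def2-SVP to ωB97X-D/6-311+G(d,p)//B3LYP-D3(BJ)/def2-SVP raises the barrier, counted from the complex of the two partners, by 2.5 kcal/mol. On the second, in electronic energy in the gas phase, the change from B3LYP-D3(BJ)/def2-SVP to ωB97X-D/def2-TZVP//B3LYP-D3(BJ)/def2-SVP raises the barrier, counted from the complex of the two partners, by 3.6 kcal/mol.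

Those are the shifts, and you asked about the barrier itself, so here are the values, in the same order of levels. Level after level on the same structures (the saddle point and the minima on both sides, from B3LYP-D3(BJ)/def2-SVP), the barrier in electronic energy above the complex of the two partners in the gas phase reads 9.8 kcal/mol at B3LYP-D3(BJ)/def2-SVP, 10.7 kcal/mol at B3LYP-D3(BJ)/def2-TZVP, 12.4 kcal/mol at M06-2X/6-311+G(d,p), 11.7 kcal/mol at M06-2X/6-31G(d), 12.3 kcal/mol at ωB97X-D/6-311+G(d,p) and 13.4 kcal/mol at ωB97X-D/def2-TZVP.

Now look at the two ends of the path, with the levels in that same order. For the step from the two reactants to the product, the calculation starts with a reaction energy that comes to -106.8 kcal/mol in electronic energy between the minima at the two ends of the path at B3LYP-D3(BJ)/def2-SVP in the gas phase. Beside it stands a reaction energy that comes to -98.4 kcal/mol in electronic energy between the minima at the two ends of the path at B3LYP-D3(BJ)/def2-TZVP//B3LYP-D3(BJ)/def2-SVP in the gas phase. The second functional brings a reaction energy that comes to -106.6 kcal/mol in electronic energy between the minima at the two ends of the path at M06-2X/6-311+G(d,p)//B3LYP-D3(BJ)/def2-SVP in the gas phase. On its other basis set there is a reaction energy that comes to -112.1 kcal/mol in electronic energy between the minima at the two ends of the path at M06-2X/6-31G(d)//B3LYP-D3(BJ)/def2-SVP in the gas phase. The third functional brings a reaction energy that comes to -109.2 kcal/mol in electronic energy between the minima at the two ends of the path at ωB97X-D/6-311+G(d,p)//B3LYP-D3(BJ)/def2-SVP in the gas phase. Its other basis set closes the series with a reaction energy that comes to -108.2 kcal/mol in electronic energy between the minima at the two ends of the path at ωB97X-D/def2-TZVP//B3LYP-D3(BJ)/def2-SVP in the gas phase.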